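`COc1ccc(/[C:8](C)=[S+:2]/[O-:9])cc1.FC(F)(F)[C:6]#[CH:1]>>COc1ccc([C@:8]2(C)[S:2][O:9][C:6](C(F)(F)F)=[CH:1]2)cc1`

`CC(C)(C)/[C:8](C)=[S+:2]/[O-:9].FC(F)(F)[C:6]#[CH:1]>>CC(C)(C)[C@@:8]1(C)[S:2][O:9][C:6](C(F)(F)F)=[CH:1]1`

The two reactions shown share their class: either one, taken from left to right as drawn, is a 1,3-dipolar cycloaddition of a sulfine (a thiocarbonyl oxide) to an alkyne.

Single change: the group on C8. It is 4-methoxyphenyl in the 4-methoxyphenyl member and tert-butyl in the tert-butyl member. Left-hand side in both: two molecules. One is the sulfine, with C8 double-bonded to S2, S2 carrying the positive formal charge and its oxygen O9 the negative one; C8 also bears a methyl group. The other is the alkyne, with C1 carrying hydrogen and C6 carrying a trifluoromethyl group. Right-hand side in both: one neutral molecule, a five-membered ring running C8, S2, O9, C6, C1 and back to C8. New on the right: two bonds, C8-C1 and O9-C6. Gone: the double bond between C8 and S2, where C8-S2 drops to a single bond, and the triple bond between C1 and C6, where C1-C6 is now a double bond. The formal charges on S2 and O9 are gone too. Position of the change, left: the varied group is bonded directly to C8, an atom whose bonds change. Right: it stands on C8 again, now a ring carbon with four single bonds, to the methyl group, S2, C1 and the varied group. In the 4-methoxyphenyl member the attached atom is a benzene ring carbon, and the methoxy group stands para to it, further off. In the tert-butyl member the attached atom is the group's central carbon, with its three methyl groups beyond it.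

Reactants and products keep the structures optimised at B3LYP-D3(BJ)/def2-SVP, at whichever level their energy is computed; the four reaction energies are electronic energies, computed for the gas phase; two reaction energies within 1.0 kcal/mol of each other are too close to call; otherwise the more negative one is named as the lower; right-hand side less left-hand side, taken between the separate, relaxed molecules of the two sides: that is either member's reaction energy.

The reaction energies at B3LYP/def2-SVP are -52.8 kcal/mol (the 4-methoxyphenyl member) and -56.2 kcal/mol (the tert-butyl member), so that the tert-butyl member lies 3.4 kcal/mol lower.

At B3LYP-D3(BJ)/def2-SVP the 4-methoxyphenyl member shows a reaction energy of -60.1 kcal/mol, the tert-butyl member one of -64.4 kcal/mol; the difference comes to 4.3 kcal/mol, and the lower value belongs to the tert-butyl member.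

The difference, the tert-butyl member's reaction energy less the 4-methoxyphenyl member's, is itself a reaction energy: that of a formal exchange, the tert-butyl member's reaction run forwards and the 4-methoxyphenyl member's run backwards.

The 4-methoxyphenyl member's reaction energy shifts by -7.3 kcal/mol between B3LYP/def2-SVP and B3LYP-D3(BJ)/def2-SVP; the tert-butyl member's shifts by -8.2 kcal/mol; the difference reads -3.4 kcal/mol at B3LYP/def2-SVP and -4.3 kcal/mol at B3LYP-D3(BJ)/def2-SVP and so changes by 0.9 kcal/mol.

The count for this class covers 566 pairs built from 461 reactions: one reaction energy shifts by 8.4 kcal/mol and a pair's difference by 0.7 kcal/mol (median sizes); in eight pairs out of ten the difference changes by 1.3 kcal/mol at most; a lower member can be named at B3LYP/def2-SVP in 429 pairs: at B3LYP-D3(BJ)/def2-SVP the same member is lower in 390, the other in 1, and the call is too close in 38; that count includes this pair.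

On a further pair from this class, take the difference as it stands at B3LYP/def2-SVP and use that value at B3LYP-D3(BJ)/def2-SVP: eight pairs out of ten stay within 1.3 kcal/mol; the lower member stays the lower in 390 of 429 pairs that can be ranked; single reaction energies are shifted at least twice as much, 8.4 kcal/mol against 0.7 kcal/mol in the median; the 1.3 kcal/mol reflects how the differences scatter, not how accurate either level is.

In this pair the difference changes by 0.9 kcal/mol, within the rule's 1.3 kcal/mol; and the tert-butyl member keeps the lower reaction energy from B3LYP/def2-SVP to B3LYP-D3(BJ)/def2-SVP.

How often such an estimate holds was counted on some computed cases of the class; for further cases it may hold less often.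

The def2-SVP basis is too small for the bonds of oxidised sulfur. On the same geometries the more reliable ωB97M-V/def2-TZVP gives reaction energies of -51.5 kcal/mol for the 4-methoxyphenyl member and -53.4 kcal/mol for the tert-butyl member.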